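A: Here is the step as drawn: `CC(C)O[C:4]1=[CH:5][C:9](=O)[C@@H:8]1C>>CC(C)O/[C:4]([CH:5]=[C:9]=O)=[CH:8]\C`. The forecaster pictured one ring bond stretching and twisting open as the whole event.

B: Which groups sit where on the left?

A: The ring has four members. The isopropoxy group sits on C4, the methyl group sits on C8, and C9 is the carbonyl carbon.

B: And which bonds change in the drawing?

A: C9-C8 breaks. C5-C4 drops to a single bond. C4-C8 rises to a double bond, and C9-C5 rises to a double bond as well.

B: As drawn, from left to right, this step is an electrocyclic ring opening of a cyclobutenone to a vinylketene.

A: Now the substituents. The forecaster reasoned that the lone pair of the isopropoxy group would feed into the opening system and, mistakenly, into the ketene; in the open chain that lone pair feeds C8 and is only cross-conjugated with the ketene. The forecaster argued that the methyl group on C8 would stabilise that carbon as C9-C8 stretches. The forecaster thought that conjugation of the ketene with the enol ether would help too.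

B: Where did that leave the barrier?

A: The forecaster concluded that the barrier would sit somewhat below that of the unsubstituted ring.

B: And the shape of the saddle point?

A: The forecaster assumed that the opening would be close to thermoneutral in free energy. The forecaster reasoned that the transition state should then lie in the middle of the path, between ring and open chain. The forecaster inferred the stretch of C9-C8 from other openings of four-membered rings.

B: Then let us go to the calculation. What stands behind its energies?

A: What follows is free energy (low modes after Grimme, 1 atm) at PBE0-D3(BJ)/def2-SVP on geometries from B3LYP-D3(BJ)/def2-SVP in the gas phase wherever nothing else is named, with each barrier counted from the reactant at its lowest located minimum. The saddle point of this step has a single imaginary frequency of 438i cm-1.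

B: How high is the climb?

A: The calculation gives a barrier in free energy (low modes after Grimme, 1 atm) above the reactant at its lowest located minimum at PBE0-D3(BJ)/def2-SVP//B3LYP-D3(BJ)/def2-SVP in the gas phase that comes to 24.4 kcal/mol. The blind forecast of 27.0 kcal/mol for the barrier in free energy (low modes after Grimme, 1 atm) above the reactant at its lowest located minimum at PBE0-D3(BJ)/def2-SVP//B3LYP-D3(BJ)/def2-SVP in the gas phase came out 2.6 kcal/mol too high.

B: And between the two ends of the step?

A: Between them lies a 7.6 kcal/mol reaction energy in free energy (low modes after Grimme, 1 atm) between the separate, relaxed molecules of the two sides at PBE0-D3(BJ)/def2-SVP//B3LYP-D3(BJ)/def2-SVP in the gas phase. At this level the opening is further uphill than the forecaster's guess of close to thermoneutral.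

B: Now the ring bond that breaks. What are its distances?

A: The optimised path has a C9-C8 distance of 1.58 Å at the reactant end of the path, and the saddle point has a C9-C8 distance of 2.15 Å at the transition state. The forecast of 2.15 Å for C9-C8 came out exactly right, which counts as a hit.

B: What about the electrons on the two ends of that bond?

A: The charges are IAO charges and the bond orders are of Wiberg's kind, in the IAO basis, at B3LYP-D3(BJ)/def2-SVP. The ring carries 0.37 e on C9 at the reactant end of the path and -0.16 e on C8. The saddle point carries 0.39 e on C9 at the transition state and -0.24 e on C8.

B: How far have the four bonds come at the saddle point?

A: In the computed structure we find a bond order of 0.40 for C9-C8, a bond order of 1.39 for C9-C5 and a bond order of 1.29 for C4-C8. Beside these stands a bond order of 1.26 for C5-C4. C9-C8 has covered 58% of the way to its product bond order.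

B: Is there any break along the way?

A: Along the path the bonds change in one stage.

B: And the position of the transition state on that path?

A: The blind forecast that the transition state would be central holds: the transition state is central.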